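`CO[C:1](/[CH:3]=[CH:5]\[CH:11]=[CH:6]/[CH3:10])=[CH:8]\Cl`

Start with the chain as drawn: `COC(=C\Cl)/[CH:3]=[CH:5]\[CH:11]=[CH:6]/[CH3:10]`. C10 is a methyl carbon, and it sits on C6. From there the chain runs C6, C11, C5, C3, C1, C8, with double bonds at C6-C11, C5-C3 and C1-C8. C6, C11, C5 and C3 each carry a single hydrogen and no group. C1 carries the methoxy group, and C8 carries the chlorine. C1 stands next to both C3 and C8, the two carbons that can receive H10. Counting C10 as atom one, C3 is the fifth atom of the chain and C8 the seventh.

Here is the fork. Both paths take the same hydrogen, H10, off C10 and differ in where it goes. The one-five hydrogen shift to ZZ-triene is `COC(=C\Cl)/[CH:3]=[CH:5]\[CH:11]=[CH:6]/[CH3:10]>>CO/C(=C\Cl)[CH2:3]/[CH:5]=[CH:11]\[CH:6]=[CH2:10]`. H10-C10 breaks and H10-C3 forms. C10-C6 and C11-C5 each rise to a double bond, and C6-C11 and C5-C3 each drop to a single bond. The product, `C=C/C=C\C/C(=C/Cl)OC`, has a saturated carbon between its diene and the alkene that holds the methoxy group and the chlorine.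

The one-seven hydrogen shift to EZ-triene is `CO[C:1](/[CH:3]=[CH:5]\[CH:11]=[CH:6]/[CH3:10])=[CH:8]\Cl>>CO/[C:1](=[CH:3]/[CH:5]=[CH:11]\[CH:6]=[CH2:10])[CH2:8]Cl`. H10-C10 breaks here too, and H10-C8 forms. C10-C6, C11-C5 and C3-C1 each rise to a double bond, and C6-C11, C5-C3 and C1-C8 each drop to a single bond. The product, `C=C/C=C\C=C(/CCl)OC`, has three double bonds in an unbroken row, and the chlorine now sits on a chloromethyl group.

From these drawings the forecaster reasoned that the one-five shift should be the demanding path. It reasoned that H10 would have to bridge C10 and C3 while the chain stayed nearly planar. It judged that the product should lose conjugation at the newly saturated C3. For the one-seven shift the forecaster pictured a helical arrangement with C10 above C8. It thought that the two internal cis double bonds would coil the chain that way. It judged that the bigger ring would let H10 move with ease, and that the conjugated product should help. The forecaster expected that the one-seven shift would have the lower barrier, and it guessed a definite size for the gap.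

What follows is electronic energy at ωB97M-V/def2-TZVP on geometries from B3LYP-D3(BJ)/def2-SVP in the gas phase wherever nothing else is named, with each barrier counted from the reactant at its lowest located minimum. The blind forecast that the one-seven hydrogen shift to EZ-triene path would have the lower barrier holds: the barrier in electronic energy above the reactant at its lowest located minimum at ωB97M-V/def2-TZVP//B3LYP-D3(BJ)/def2-SVP in the gas phase on the one-seven hydrogen shift to EZ-triene path, 27.5 kcal/mol, is lower than that on the one-five hydrogen shift to ZZ-triene path, 40.8 kcal/mol. On the size of the gap, the blind forecast of 8.0 kcal/mol for the gap by which the one-seven hydrogen shift to EZ-triene path would lie below the other, both barriers taken in electronic energy above the reactant at its lowest located minimum at ωB97M-V/def2-TZVP//B3LYP-D3(BJ)/def2-SVP in the gas phase, came out 5.3 kcal/mol too small.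

Setting the two paths side by side, the one-seven hydrogen shift to EZ-triene path is favoured over the one-five hydrogen shift to ZZ-triene path, of the paths computed: the barrier in electronic energy above the reactant at its lowest located minimum at ωB97M-V/def2-TZVP//B3LYP-D3(BJ)/def2-SVP in the gas phase of the one-seven hydrogen shift to EZ-triene path lies 13.3 kcal/mol below that of the one-five hydrogen shift to ZZ-triene path.

Now the far ends of the two shifts, the products drawn above. The one-five shift has a reaction energy on the one-five hydrogen shift to ZZ-triene path of 3.4 kcal/mol in electronic energy between the separate, relaxed molecules of the two sides at ωB97M-V/def2-TZVP//B3LYP-D3(BJ)/def2-SVP in the gas phase. The one-seven shift comes to a reaction energy on the one-seven hydrogen shift to EZ-triene path of -4.2 kcal/mol in electronic energy between the separate, relaxed molecules of the two sides at ωB97M-V/def2-TZVP//B3LYP-D3(BJ)/def2-SVP in the gas phase.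

What do the two transition states look like? By bond order is meant the Wiberg bond order in the IAO basis, by charge the IAO charge, at B3LYP-D3(BJ)/def2-SVP. The transition state is central in both paths. For the hydrogen in transit, H10-C10 and H10-C3 are about equally far along at the transition state of the one-five hydrogen shift to ZZ-triene path, and at the transition state of the one-seven hydrogen shift to EZ-triene path, H10-C10 and H10-C8 are about equally far along. The two paths are about the same in the mean share of their change in bond order that the two forming and breaking bonds have made, the charge on C10 and the synchronicity, all at the transition state.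

The charges give the contrast. For the travelling hydrogen, the charge on H10 at the transition state of the one-five hydrogen shift to ZZ-triene path, 0.14 e, is more negative than that at the transition state of the one-seven hydrogen shift to EZ-triene path, 0.17 e. The receiving carbon of the one-five shift is C3 with a charge of -0.21 e at the transition state of the one-five hydrogen shift to ZZ-triene path. The receiving carbon of the one-seven shift is C8 with a charge of -0.23 e at the transition state of the one-seven hydrogen shift to EZ-triene path.

Last comes the other pair of barriers: the barrier in electronic energy above the reactant at its lowest located minimum at B3LYP-D3(BJ)/def2-SVP in the gas phase on the one-five hydrogen shift to ZZ-triene path, 39.4 kcal/mol, is higher than that on the one-seven hydrogen shift to EZ-triene path, 21.9 kcal/mol.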